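`COC(=O)C[C:2]#[N+:3][S-:4].C1CC1[CH:6]=[CH2:8]`

The drawing of this case already says a good deal about the reacting atoms. In the first partner the atoms C2, N3 and S4 form a chain, with a formal positive charge on N3 and a formal negative charge on S4. S4 stands at the end of that chain and carries no other group, and N3 is bonded only to C2 and S4. C2 bears a methylene group, and that methylene carries the methyl ester, so the ester group sits one carbon away from the reacting atom. In the second partner C6 bears a cyclopropyl ring, while C8 is a bare methylene end.

The reaction as drawn is `COC(=O)C[C:2]#[N+:3][S-:4].C1CC1[CH:6]=[CH2:8]>>COC(=O)C[C:2]1=[N:3][S:4][C@H:6](C2CC2)[CH2:8]1`. The step drawn here, read from left to right, is a 1,3-dipolar cycloaddition of a nitrile sulfide to an alkene.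

Two bonds form, C2-C8 and S4-C6. The drawing pairs the atoms in this way, so the carbon with the cyclopropyl ring ends up bonded to sulfur, and the methylene end ends up bonded to the carbon with the ester side chain. C8-C6 drops to a single bond, and C2-N3 is drawn triple in the reactant and double in the product. The product holds a five-membered ring with nitrogen and sulfur as neighbours, and the cyclopropyl ring and the ester group appear in it unchanged. What the drawing leaves open is the energy along the path and the place of the transition state on it, and here the calculation comes in.

What follows is electronic energy at B3LYP-D3(BJ)/def2-SVP in the gas phase wherever nothing else is named, with each barrier counted from the complex of the two partners. Bond orders are Wiberg bond orders in the IAO basis and charges are IAO charges.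

The atom pairs to watch are C2 with C8 and S4 with C6. At 3% of the stretch of the path in which the bonds change the electronic energy at B3LYP-D3(BJ)/def2-SVP in the gas phase is 6.2 kcal/mol above the complex of the two partners, with C2-C8 at 2.62 Å (bond order 0.06), S4-C6 at 3.09 Å (0.06). Along the path the bonds change in one stage.

Where does the transition state lie? The transition state comes at 27% of the stretch of the path in which the bonds change, and judged by how far the bond changes have come, the transition state is early.

How high does it stand? The calculation gives a 9.8 kcal/mol barrier in electronic energy above the complex of the two partners at B3LYP-D3(BJ)/def2-SVP in the gas phase, set beside a 13.6 kcal/mol barrier in electronic energy above the complex of the two partners at ωB97M-V/def2-TZVP//B3LYP-D3(BJ)/def2-SVP in the gas phase.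

The atoms to read at the saddle point are again C2, C8, S4 and C6. At 27% of the stretch of the path in which the bonds change the electronic energy at B3LYP-D3(BJ)/def2-SVP in the gas phase is 9.8 kcal/mol above the complex of the two partners, with C2-C8 at 2.22 Å (bond order 0.28), S4-C6 at 2.92 Å (0.20).

The point at 27% of that stretch is not the path's end: its energy stands 48.8 kcal/mol above the minimum at the product end of the path. The calculation arrives at a reaction energy in electronic energy between the minima at the two ends of the path at B3LYP-D3(BJ)/def2-SVP in the gas phase that comes to -39.0 kcal/mol. This step's reaction energy is better taken from ωB97M-V/def2-TZVP, which on the same geometries gives -47.5 kcal/mol.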